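`C[C@@H]1CCC[C@@]2(C)[C@H](c3ccoc3)[C:6](=[O:3])[C@H]3O[C@]132.[RuH2:5]<-1<-2(<-[NH:4](CC[P]1(C(C)C)C(C)C)CC[P]2(C(C)C)C(C)C)<-[C-]#[O+]`

The organic partner is an epoxy ketone: its carbonyl carbon C6, bonded to O3, lies in a five-membered ring fused to a six-membered ring, with an epoxide on one neighbouring carbon and a furan ring on the other, and it meets the ruthenium complex at this carbonyl group: `C[C@@H]1CCC[C@@]2(C)[C@H](c3ccoc3)[C:6](=[O:3])[C@H]3O[C@]132.[RuH2:5]<-1<-2(<-[NH:4](CC[P]1(C(C)C)C(C)C)CC[P]2(C(C)C)C(C)C)<-[C-]#[O+]>>C[C@@H]1CCC[C@@]2(C)[C@H](c3ccoc3)[C@H:6]([O-:3])[C@H]3O[C@]132.[RuH+:5]<-1<-2(<-[P](C(C)C)(C(C)C)CC[NH:4]2CC[P]1(C(C)C)C(C)C)<-[C-]#[O+]`. The origin of the energies and coordinates is OrbMol v2, a neural network potential. At the start Ru5 bears carbon monoxide and an amine pincer with two diisopropylphosphino arms. Ru5 also carries H5 and a second hydride, while H4 sits on N4. The step is the shift of a hydride from a pincer complex of ruthenium to a carbonyl group, as far as the ion pair. At the start the two molecules make up a single complex. In the drawing C6-H5 forms while Ru5-H5 breaks.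

The forecaster saw the drawing, the kind of step, the method and a note on the starting form, but no number. The forecaster reasoned that H5, lying opposite the other hydride on the metal, began with a long, weak bond to Ru5, and it judged the neutral metal, rich in electrons from the phosphine arms and the amine, a very good hydride donor. It expected the loss of H5 to leave a cationic metal short of a ligand, a costly state in the gas phase, but it reasoned that H4, staying on N4 and hydrogen bonding to O3, kept the growing negative charge on oxygen near the cation. It took this contact as the main stabilisation at the transition state, while supposing that the start was probably already hydrogen-bonded. At the acceptor, it judged that the epoxide carbon beside C6, with its withdrawing ring oxygen, made the carbonyl more electrophilic. It weighed against this the crowded carbon bearing the furan ring, beside a quaternary centre, which together with the isopropyl groups hindered approach and offset part of that activation. The forecaster concluded that the barrier was modest and placed the saddle point fairly central, with the hydride about midway, C6-H5 still well stretched and Ru5-H5 somewhat lengthened.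

OrbMol v2 was fitted to ωB97M-V/def2-TZVPD, and a small network trained at that level on similar steps corrected the electronic energies. Electronic energies include no zero-point energy, while a hydrogen moves in this step. The zero is the starting form, in gas-phase electronic energy. The path of H5 from Ru5 to C6 passes through a saddle point 4.9 kcal/mol above the start. Just one starting arrangement and conformer of the partners was followed. The guess for the barrier, 11.0 kcal/mol, proved 6.1 kcal/mol too high. End minus start is -0.4 kcal/mol, too little to call one the lower.

C6-H5 is 1.64 Å in the transition structure, and the guess for C6-H5 in the transition state, 1.57 Å, ended up 0.07 Å too short. Ru5-H5 measures 1.77 Å in the transition state, and on Ru5-H5 in the transition structure the forecaster named 1.84 Å, which is 0.07 Å too long. The angle Ru5-H5-C6 is 145° at the saddle point. Ru5-N4 measures 2.19 Å in the transition structure. O3···H4 is 1.94 Å in the transition structure, and at the transition state N4-H4 reads 1.03 Å. At the saddle point the angle N4-H4-O3 comes to 155°. O3-C6 stands at 1.25 Å in the transition state. After the step C6 carries the former H5 and O3, now an alkoxide oxygen, within the same five-membered ring, the epoxide and furan ring stay intact, and Ru5 keeps its other hydride, the carbon monoxide and the pincer. The step ends at an ion pair, in which O3 is held by H4 on N4. It is not drawn, but at the end H5 is still held by Ru5 as well. No bond lengths are given for the start and the end, as too few were checked.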